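The starting material `Cc1c[cH:1][nH:7]c1` is a five-membered ring with one nitrogen, N7, which carries a hydrogen of its own. C1 sits directly next to N7 in the ring and bears the hydrogen H1. The methyl group stands on a ring carbon two positions further round from C1, so it touches neither of the reacting atoms. With labels, the step is `Cc1c[cH:1][nH:7]c1>>CC1=C[NH2+:7][C-:1]=C1`.

What has to happen can be read from the two drawings. H1 leaves its carbon and ends up on the neighbouring nitrogen: C1-H1 breaks and N7-H1 forms. In the product `CC1=C[NH2+:7][C-:1]=C1` the nitrogen holds two hydrogens and a formal positive charge, while C1 is left bare with a formal negative charge. At the saddle point the reacting atoms C1, H1 and N7 make a ring of three atoms, with the hydrogen bridging two atoms that are already bonded to each other.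

Two questions are open for somebody who reads such a number in a paper. How high is the climb for this hydrogen shift? And how much does the answer move when the same geometries are handed to another method?

A word on conventions comes before any energy: the level is B3LYP-D3(BJ)/def2-SVP in the gas phase and the energies are given in electronic energy, unless something else is named; a barrier is counted from the minimum at the reactant end of the path. For the hydrogen shift the calculation gives a barrier of 90.9 kcal/mol in electronic energy above the minimum at the reactant end of the path at B3LYP-D3(BJ)/def2-SVP in the gas phase. The end point of the step lies at a reaction energy of 79.0 kcal/mol in electronic energy between the minima at the two ends of the path at B3LYP-D3(BJ)/def2-SVP in the gas phase.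

Next comes the same functional with its dispersion term left off. Here the calculation gives a barrier of 91.2 kcal/mol in electronic energy above the minimum at the reactant end of the path at B3LYP/def2-SVP//B3LYP-D3(BJ)/def2-SVP in the gas phase, and at B3LYP-D3(BJ)/def2-SVP, in electronic energy, the D3(BJ) dispersion term moves the barrier, counted from the minimum at the reactant end of the path, by 0.4 kcal/mol, which counts as about the same. For the product side it finds a reaction energy of 79.5 kcal/mol in electronic energy between the minima at the two ends of the path at B3LYP/def2-SVP//B3LYP-D3(BJ)/def2-SVP in the gas phase.

Then the other functional with its own basis set. The calculation gives a barrier of 87.6 kcal/mol in electronic energy above the minimum at the reactant end of the path at ωB97M-V/def2-TZVP//B3LYP-D3(BJ)/def2-SVP in the gas phase, along with a reaction energy of 73.8 kcal/mol in electronic energy between the minima at the two ends of the path at ωB97M-V/def2-TZVP//B3LYP-D3(BJ)/def2-SVP in the gas phase. As for the shift in the climb, going from B3LYP-D3(BJ)/def2-SVP to ωB97M-V/def2-TZVP//B3LYP-D3(BJ)/def2-SVP, in electronic energy in the gas phase, lowers the barrier, counted from the minimum at the reactant end of the path, by 3.3 kcal/mol.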